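Question: for the step `C[C-:3]=[N+:7]=[C:8](N)[CH:1](N)[CH2:5]C>>C/[C:3](=[N:7]/[C:8](N)=[CH:1]/N)[CH2:5]C`, how high is the barrier, how long are the two changing carbon-carbon bonds at the saddle point, and where does the saddle point stand between the two sides?

The forecaster thought at once of an alkyl shift within one molecule. The drawn structures give the frame for that. In the reactant `C[C-:3]=[N+:7]=[C:8](N)[CH:1](N)[CH2:5]C`, C3 bears a formal negative charge and N7 a formal positive one, and C8 is bonded to N7, to an amino group and to C1. C1 is a saturated carbon with an amino group and the ethyl group, whose methylene carbon is C5. In the product `C[CH2:5]/[C:3](C)=[N:7]\[C:8](N)=[CH:1]\N` no formal charge is drawn. Between the two pictures C5-C1 breaks and C5-C3 forms, C8-C1 rises to a double bond, and C8-N7 drops to a single bond. The reacting atoms C5, C1, C8, N7 and C3 make up a ring of five atoms at the transition state.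

The forecaster reasoned that the amino group on C1 would steady the cationic character building at C1 as its bond to C5 stretches. It reasoned that the amino group on C8 would help the unsaturated system of the product as it develops. The anionic terminus was expected to take up the shifting carbon readily. The forecaster argued that a neutral, conjugated product should give a strongly exothermic step, so the transition state was expected to be early. The breaking bond should then be only moderately stretched, while the forming bond should still be long. The forecaster held that alkyl shifts cost considerable distortion, but it reasoned that the amino groups and the driving force of the dipole should bring the barrier below that of an unassisted alkyl shift.

Now the geometry of the saddle point. The calculation gives 2.37 Å for C5-C3 and 2.15 Å for C5-C1 at the transition state. For what follows, bond orders are Wiberg bond orders in the IAO basis and charges are IAO charges, at B3LYP-D3(BJ)/def2-SVP on the data set's geometries. On how far each bond has come: C5-C3 has made 36% of its change in bond order at the transition state, and C5-C1 has made 54% of its change in bond order. The calculation also gives C8-C1 with a bond order of 1.23 and C8-N7 with a bond order of 1.35. As a measure over both carbon-carbon bonds, on average the two forming and breaking bonds stand at 45% of their change in bond order.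

The energies need a convention: the level is B3LYP-D3/TZVP in the gas phase and the energies are given in electronic energy, unless something else is named; a barrier is counted from the reactant as the data set optimised it on its own. The energies are the RGD1 data set's own, at B3LYP-D3/TZVP; the set assigned the saddle point to this reaction with a trained classifier and reports no path followed from it at a DFT level; bond orders and charges are ours, at B3LYP-D3(BJ)/def2-SVP on the data set's geometries. The calculation gives a 46.6 kcal/mol barrier in electronic energy at B3LYP-D3/TZVP in the gas phase (above the reactant as the data set optimised it on its own). Between the two sides it gives a reaction energy of -30.5 kcal/mol in electronic energy at B3LYP-D3/TZVP in the gas phase (between the molecules of the two sides, each as the data set optimised it on its own). For the back reaction it gives a reverse barrier of 77.1 kcal/mol in electronic energy at B3LYP-D3/TZVP in the gas phase (above the product as the data set optimised it on its own).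

The verdicts come guess by guess. On the forming bond: the blind forecast of 2.35 Å for C5-C3 at the transition state came out 0.02 Å too short, which counts as a hit. On the breaking bond: the forecast of 2.05 Å for C5-C1 came out 0.10 Å too short, which counts as a hit. On the position of the saddle point: the blind forecast that the transition state would be early does not hold: the saddle point is central. On the height: the blind forecast of 27.0 kcal/mol for the barrier in electronic energy at B3LYP-D3/TZVP in the gas phase (above the reactant as the data set optimised it on its own) came out 19.6 kcal/mol too low.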